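Take the reaction as drawn, `C[C:6](C)=[N+:9]=[N-:4].CC[CH:2]=[C:7](C)C>>CC[CH:2]1[C:6](C)(C)[N:9]=[N:4][C:7]1(C)C`, and begin with the bonds you have to make: C6-C2 forms and N4-C7 forms. Two drawn double bonds change as well: C6-N9 drops to a single bond, and C2-C7 drops to a single bond. C6 and C7 each carry two methyl groups, and C2 carries an ethyl group. Walk round `CC[CH:2]1[C:6](C)(C)[N:9]=[N:4][C:7]1(C)C` and you meet C2, C6, N9, N4 and C7, a ring of five atoms. The step drawn here, read from left to right, is a 1,3-dipolar cycloaddition of a diazo compound to an alkene.

So what is "the barrier" of this step? Is it one number, or several? And where do you start counting? Fix the convention before any value: unless something else is named, an energy here is an electronic energy at ωB97M-V/def2-TZVP on geometries from B3LYP-D3(BJ)/def2-SVP in the gas phase and a barrier is counted from the separated molecules. On that footing the calculation gives a barrier of 14.9 kcal/mol in electronic energy above the separated molecules at ωB97M-V/def2-TZVP//B3LYP-D3(BJ)/def2-SVP in the gas phase.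

Now walk through the kinds of energy. What does zero-point energy do? You arrive at a barrier of 16.3 kcal/mol in electronic energy with zero-point energy above the separated molecules at ωB97M-V/def2-TZVP//B3LYP-D3(BJ)/def2-SVP in the gas phase. And enthalpy? There you have a barrier of 15.5 kcal/mol in enthalpy above the separated molecules at ωB97M-V/def2-TZVP//B3LYP-D3(BJ)/def2-SVP in the gas phase. Next comes free energy, and the step shows a barrier of 30.0 kcal/mol in free energy (harmonic, 1 atm) above the separated molecules at ωB97M-V/def2-TZVP//B3LYP-D3(BJ)/def2-SVP in the gas phase. What about the soft vibrations? The treatment of low modes after Grimme gives each vibration an entropy between that of a harmonic oscillator and that of a free rotor, and the softer the vibration, the closer to the rotor, while zero-point energy and enthalpy stay harmonic. Treated that way, the step shows a barrier of 30.1 kcal/mol in free energy (low modes after Grimme, 1 atm) above the separated molecules at ωB97M-V/def2-TZVP//B3LYP-D3(BJ)/def2-SVP in the gas phase. One switch remains, the standard state. With it you reach a barrier of 28.2 kcal/mol in free energy (low modes after Grimme, 1 M) above the separated molecules at ωB97M-V/def2-TZVP//B3LYP-D3(BJ)/def2-SVP in the gas phase.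

Then there is the zero. The two partners can also meet in a complex, and you may start the count there. For the bare electronic energy, the calculation has a barrier of 19.2 kcal/mol in electronic energy above the complex of the two partners at ωB97M-V/def2-TZVP//B3LYP-D3(BJ)/def2-SVP in the gas phase. The same saddle point, with the low modes treated as above, shows a barrier of 22.4 kcal/mol in free energy (low modes after Grimme, 1 atm) above the complex of the two partners at ωB97M-V/def2-TZVP//B3LYP-D3(BJ)/def2-SVP in the gas phase. How far apart do the two zeros stand? Counted from the complex of the two partners the barrier in electronic energy at B3LYP-D3(BJ)/def2-SVP in the gas phase is 5.7 kcal/mol higher than counted from the separated molecules. Keep basis-set superposition in mind: with a double-zeta basis, partners that sit close use each other's basis functions, so the complex and the saddle point both come out a few kcal/mol too low relative to the separated molecules.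

Where does the step lead? The step has a reaction energy that comes to -38.8 kcal/mol in electronic energy between the minima at the two ends of the path at ωB97M-V/def2-TZVP//B3LYP-D3(BJ)/def2-SVP in the gas phase. The same path shows a reaction energy that comes to -29.1 kcal/mol in electronic energy between the minima at the two ends of the path at B3LYP-D3(BJ)/def2-SVP in the gas phase.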